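Take the structures as drawn and start with the groups on the reacting atoms: `C[c:9]1[n:7][n:4][n:3](-c2cccc(C#N)c2)[n:6]1>>C[C:9]#[N+:6][N-:3]c1cccc(C#N)c1.[N:7]#[N:4]`. The step drawn here, read from left to right, is a loss of dinitrogen from a 2,5-disubstituted tetrazole to a nitrile imine.

What sits on the ring? C9, the one carbon of the ring, bears a methyl group. N3 bears an aryl group: a phenyl ring joined through one of its carbons, with a cyano group meta to that link. You find these two substituents on ring atoms that share a neighbour, N6, and N6 itself bears no substituent. N4 and N7 bear none either.

Now walk round the ring. You meet C9, N7, N4, N3 and N6, and then C9 again. That is a five-membered ring of four nitrogens and one carbon. Which neighbours does each substituted atom have in it? C9 has N7 and N6; N3 has N4 and N6.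

Which bonds break? Two of them: C9-N7 and N3-N4. These two bonds share no atom, so cutting both divides the ring into two fragments. One fragment is the pair N4 and N7. The other is the chain C9, N6, N3, with the methyl group on C9 at one end and the aryl group on N3 at the other.

What is new in the products? The ring is gone. N4-N7 is the triple bond of dinitrogen, a molecule with no substituent at all. In the open chain C9-N6 is drawn as a triple bond, N6 bears a formal positive charge, and N3 bears a formal negative charge. The methyl group and the cyano-bearing aryl group appear on both sides of the arrow as they were drawn.

In this class one molecule passes through the saddle point; level, geometries and harmonic frequencies: B3LYP-D3(BJ)/def2-SVP; an ideal gas, 298.15 K, 1 atm; barriers count from the minimum at the reactant end of the path. The Gibbs free energy of activation is the electronic barrier plus the changes in zero-point energy and thermal enthalpy, plus the entropy term, which is minus the temperature times the change in entropy. A correction of -4.2 kcal/mol leads from 37.3 kcal/mol in electronic energy to 33.1 kcal/mol in free energy. By itself the entropy term is -1.3 kcal/mol: on one molecule's way to the saddle point, translation and nearly all rotation stay as they were. 56 reactions of the class are counted: their median correction is -4.3 kcal/mol, and four of five run from -4.9 kcal/mol to -3.9 kcal/mol; here it lies inside that range. What to try on a further reaction of the class: take off 4.3 kcal/mol, allow a margin of 0.6 kcal/mol; at least four cases in five stayed inside that. What the median correction gives here, 33.0 kcal/mol, misses the computed 33.1 kcal/mol by 0.1 kcal/mol: inside the margin.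

How often such an estimate holds was counted on some computed cases of the class; for further cases it may hold less often.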